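Notes to self on the closure of `C=[C:9]=[N+:4](C)/[C-:2]=C/C` to `C=C1/C(=C/C)N1C`.

On seeing the structures, the forecaster thought of a ring closure across the charged nitrogen. As drawn, N4 carries the formal positive charge, a methyl group and two carbon neighbours. One neighbour is C9, the middle carbon of a cumulated unit that ends in a methylene group. The other is C2, which carries the formal negative charge and is double-bonded to a carbon bearing a methyl group. The bond C2-C9 forms, and the product is a ring of three atoms with a double bond pointing out of the ring at each ring carbon.

The forecaster reasoned that the push would come from cancelling the separated charges, with the carbanion on C2 expected to attack C9. It reasoned that the small ring with two trigonal carbons should count against the product. For the barrier, the forecaster argued that the cumulated unit would have to bend and that the vinyl end would have to rotate until the orbitals could overlap. It expected a climb from this that would be real but would stay under that of a thermally forbidden closure. The new bond should be only partly made at the top, at a separation that the forecaster judged usual for closures of this kind. The forecaster concluded that push and counter-push should balance and that the saddle point would lie near the middle of the path.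

Now the calculation, geometry before energy. The reacting atoms C2, N4 and C9 make up the ring of three atoms at the saddle point, which has a single imaginary frequency of 319i cm-1. A note on the course of the path: the path has a single stage. The optimised saddle point shows a C2-C9 distance of 2.03 Å at the transition state, to be set beside a C2-C9 distance of 1.42 Å at the product end of the path. On that separation, the blind forecast of 2.10 Å for C2-C9 at the transition state is 0.07 Å longer than the calculated value and counts as a hit.

Conventions for later reading: bond orders are Wiberg bond orders in the IAO basis and charges are IAO charges, at B3LYP-D3(BJ)/def2-SVP. The new bond comes with a bond order of 0.65 for C2-C9 at the transition state, while the two ring bonds to nitrogen show a bond order of 1.16 for N4-C2 and a bond order of 1.17 for N4-C9. For the charges I keep each carbon as a pair. The calculation finds C2 with a charge of -0.12 e at the reactant end of the path and C2 with a charge of 0.04 e at the transition state. Its partner appears as C9 with a charge of -0.08 e at the reactant end of the path and C9 with a charge of 0.05 e at the transition state.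

How far along is the new bond at the top? In bond-order terms, C2-C9 has covered 42% of the way to its product bond order. Where the saddle point lies on the path: the blind forecast that the transition state would be central holds: this is a central transition state.

Energies come at the end of these notes. One more convention: energies are given in electronic energy at ωB97M-V/def2-TZVP//B3LYP-D3(BJ)/def2-SVP in the gas phase, unless something else is named, and a barrier is counted from the minimum at the reactant end of the path. The closure comes with a reaction energy in electronic energy between the minima at the two ends of the path at ωB97M-V/def2-TZVP//B3LYP-D3(BJ)/def2-SVP in the gas phase that comes to -44.3 kcal/mol. Getting over the top costs an 18.4 kcal/mol barrier in electronic energy above the minimum at the reactant end of the path at ωB97M-V/def2-TZVP//B3LYP-D3(BJ)/def2-SVP in the gas phase. The blind forecast of 14.0 kcal/mol for the barrier in electronic energy above the minimum at the reactant end of the path at ωB97M-V/def2-TZVP//B3LYP-D3(BJ)/def2-SVP in the gas phase lies 4.4 kcal/mol under the calculated value.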